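`O=C1C=C(Cl)C(=O)[CH:1]=[CH:6]1.C[C:5](=[O:9])[O:10][OH:3]>>O=C1C=C(Cl)C(=O)[C@H:1]2[C@@H:6]1[O:3]2.C[C:5]([OH:9])=[O:10]`

`O=C1C=C(Cl)C(=O)[CH:1]=[CH:6]1.FC(F)(F)[C:5](=[O:9])[O:10][OH:3]>>O=C1C=C(Cl)C(=O)[C@H:1]2[C@@H:6]1[O:3]2.FC(F)(F)[C:5]([OH:9])=[O:10]`

Each of the two reactions drawn here, read from left to right, is an epoxidation of an alkene by a peracid (the Prilezhaev reaction).

Both reactions start from the same chlorinated benzoquinone, a six-membered ring with two ketone groups and a carbon-carbon double bond on each side between them. The double bond that reacts is C6-C1, with one hydrogen on each carbon. The chlorine stands on the other ring double bond, on the carbon joined to the ketone carbon that carries C1. The second partner is a peracid in both cases. Its carbonyl carbon C5 holds the carbonyl oxygen O9 and the oxygen O10, O10 is bonded to O3, and O3 carries the hydrogen H3.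

The bond changes are the same in both reactions. C1-O3 and C6-O3 form, O3-O10 breaks, O3-H3 breaks and H3-O9 forms. C6-C1 drops to a single bond, O10-C5 rises to a double bond and C5-O9 drops to a single bond.

The one change is the group on C5: a methyl group in the methyl member, a trifluoromethyl group in the trifluoromethyl member. C5 neither gains nor loses a neighbour, but it is bonded directly to O9 and O10, and each of those oxygens gains or loses a bond. Both members give the same epoxide, with O3 bridging C1 and C6 in a three-membered ring. The second product is acetic acid in the methyl member and trifluoroacetic acid in the trifluoromethyl member.

Two barriers that lie 1.0 kcal/mol or less apart count as too close to call; the barriers are given at B3LYP-D3(BJ)/def2-SVP, in the gas phase, all of them; the geometries come from B3LYP-D3(BJ)/def2-SVP for both kinds of energy, the harmonic frequencies from the same level; for either member a barrier is the height above the separated molecules; to get the zero-point-corrected energy, the harmonic vibrations' zero-point energy is added to the electronic energy.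

In electronic energy the calculation gives 17.7 kcal/mol for the methyl member and 13.8 kcal/mol for the trifluoromethyl member: the two lie 3.9 kcal/mol apart, and the trifluoromethyl member has the lower barrier.

The barriers in the zero-point-corrected energy are 16.4 kcal/mol for the methyl member and 13.2 kcal/mol for the trifluoromethyl member, a gap of 3.2 kcal/mol with the trifluoromethyl member as the lower.

The methyl member's barrier moves by -1.3 kcal/mol from electronic energy to the zero-point-corrected energy, the trifluoromethyl member's by -0.6 kcal/mol; the gap, the trifluoromethyl member's barrier less the methyl member's, goes from -3.9 kcal/mol to -3.2 kcal/mol: a move of 0.7 kcal/mol.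

Across 551 counted pairs of 404 reactions in this class, by size, the median move is 0.2 kcal/mol for a barrier and 0.1 kcal/mol for a gap, and eight gaps of ten move by 0.3 kcal/mol or less; among the 390 pairs with a called gap in electronic energy the order is the same in the zero-point-corrected energy for 380, the other way round for none and too close to call for 10; the count takes in this pair too.

For a further pair of this class, the gap in electronic energy carries over to the zero-point-corrected energy as it is, within 0.3 kcal/mol in eight cases of ten; a single barrier is another matter: its median move, 0.2 kcal/mol, is at least twice the gap's, 0.1 kcal/mol; how true the harmonic treatment is lies outside these numbers.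

This pair's gap moves by 0.7 kcal/mol, beyond the allowance of 0.3 kcal/mol; the trifluoromethyl member has the lower barrier in electronic energy and in the zero-point-corrected energy alike: the order holds.

How often such an estimate holds was counted on some computed cases of the class; for further cases it may hold less often.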